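What could the forecaster see, and what was hidden? It saw the drawn structures, the list of changing bonds, the level and the medium. It saw no number of the calculation. I start from the same place.

The reactant is `CO[C:3]1=[CH:8][CH2:1][S:4](=O)(=O)[CH2:2]1`. It is a five-membered ring. S4 carries two oxygens and is bonded to two methylene carbons, C1 and C2. C1 is joined to C8. C2 is joined to C3. C8 and C3 share the ring double bond, and the methoxy group stands on C3. The products are `CO[C:3]([CH:8]=[CH2:1])=[CH2:2]` and `O=[S:4]=O`. I read the changes off the drawings. C1-S4 breaks. C2-S4 breaks. C1-C8 rises to a double bond. C3-C2 rises to a double bond. C8-C3 drops to a single bond. No bond is marked as forming.

Now the forecast. The forecaster pictured both bonds to sulfur stretching in a single event while the ring double bond reorganises into the diene. It reasoned that fragmentations of this type would go on moderate heating, and it guessed its barrier from that. The forecaster thought that partial positive character would develop on the carbons leaving sulfur. It reasoned that letting go at C1 would spread that character over C1, C8 and C3, and that the methoxy oxygen on C3 could then donate directly. It reasoned that letting go at C2 would put the methoxy-bearing carbon in the middle of the allyl fragment, where donation should help less. The forecaster expected C1-S4 to be the more stretched of the two at the saddle point. It guessed both lengths from an assumed starting length and an assumed stretch. The forecaster judged that sulfur dioxide would still sit close to a diene that should be short of planar, and it guessed a central transition state.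

Now the calculation, item by item. I begin with geometry. The optimised ring has a C1-S4 distance of 1.84 Å at the reactant end of the path and a C2-S4 distance of 1.84 Å. At the saddle point I find a C1-S4 distance of 2.38 Å at the transition state. On this bond, the forecast of 2.45 Å for C1-S4 is 0.07 Å longer than the calculated value and counts as a hit. The other bond to sulfur comes with a C2-S4 distance of 2.08 Å. The forecast of 2.30 Å for C2-S4 is 0.22 Å longer than the calculated value.

How far have the bonds come? A convention is needed: bond orders are Wiberg bond orders in the IAO basis and charges are IAO charges, at B3LYP-D3(BJ)/def2-SVP. In those terms, C1-S4 has made 57% of its change in bond order at the transition state, and C2-S4 has made 37% of its change in bond order. Also, on average the two breaking bonds stand at 47% of their change in bond order. As to where the saddle point lies, the blind forecast that the transition state would be central holds: the saddle point is central.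

How high is the climb? The energy convention: energies are given in electronic energy with zero-point energy at ωB97M-V/def2-TZVP//B3LYP-D3(BJ)/def2-SVP in the gas phase, unless something else is named, and a barrier is counted from the reactant at its lowest located minimum. The computed path has a barrier of 32.5 kcal/mol in electronic energy with zero-point energy above the reactant at its lowest located minimum at ωB97M-V/def2-TZVP//B3LYP-D3(BJ)/def2-SVP in the gas phase. For the height, the blind forecast of 33.0 kcal/mol for the barrier in electronic energy with zero-point energy above the reactant at its lowest located minimum at ωB97M-V/def2-TZVP//B3LYP-D3(BJ)/def2-SVP in the gas phase lies 0.5 kcal/mol over the calculated value and counts as a hit.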